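`C1C[N+:9]([O-:5])=[CH:8]C1.C/[N:7]=[CH:1]/CC(F)(F)F`

Let's begin with the bonds that have to be made, C8-N7 and O5-C1, and you can read both off the reaction as drawn: `C1C[N+:9]([O-:5])=[CH:8]C1.C/[N:7]=[CH:1]/CC(F)(F)F>>C[N:7]1[C@@H:8]2CCC[N:9]2[O:5][C@H:1]1CC(F)(F)F`. As drawn, from left to right, this step is a 1,3-dipolar cycloaddition of a nitrone to an imine.

Take the two reactants one at a time. The nitrone `[O-:5][N+:9]1=[CH:8]CCC1` is a five-membered ring. In that ring, N9 carries the formal positive charge and is joined to O5, which carries the formal negative charge. N9 is also double-bonded to C8, a ring carbon with one hydrogen. The imine `C/[N:7]=[CH:1]/CC(F)(F)F` is an open chain. Its N7 carries a methyl group and is double-bonded to C1, and C1 carries one hydrogen and a methylene group that leads on to the trifluoromethyl group.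

Now look at what the drawing asks of you. C8 of the nitrone has to take N7 of the imine. O5 of the nitrone has to take C1 of the imine. N7 and C1 are joined already, and so are C8, N9 and O5, so a new ring closes through O5, C1, N7, C8 and N9. In the product `C[N:7]1[C@H:1](CC(F)(F)F)[O:5][N:9]2CCC[C@H:8]21` this new ring shares the C8-N9 bond with the old ring, the methyl group stays on N7, and the methylene chain stays on C1.

Two conventions come in here. By bond order is meant the Wiberg bond order in the IAO basis. As drawn, C8-N9 drops to a single bond, and N7-C1 drops to a single bond. For the energies, note that unless something else is named, an energy here is an electronic energy at B3LYP-D3(BJ)/def2-SVP in the gas phase and a barrier is counted from the complex of the two partners. The transition state on this path is the endo one, and its reacting atoms form a ring of five atoms.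

Where does the transition state lie? The transition state lies at 55% of the stretch of the path in which the bonds change. Turn to C8 and N7, and to O5 and C1, at that point: once 55% of the stretch of the path in which the bonds change lies behind, the electronic energy at B3LYP-D3(BJ)/def2-SVP in the gas phase has come to 15.4 kcal/mol above the complex of the two partners; C8-N7 measures 1.96 Å (bond order 0.46), O5-C1 measures 2.01 Å (0.39). How high is the climb, then? The climb comes out as a 15.4 kcal/mol barrier at B3LYP-D3(BJ)/def2-SVP in the gas phase, in electronic energy, above the complex of the two partners. Beside it stands a 16.3 kcal/mol barrier at ωB97M-V/def2-TZVP//B3LYP-D3(BJ)/def2-SVP in the gas phase, in electronic energy, above the complex of the two partners. How far have the two new bonds come by then? The two forming bonds have made 44% of their change in bond order at the transition state, on average: by that measure (under 40% early, over 60% late) it is central; where it lies on the way, in per cent of the stretch, is another measure. The path has a single stage.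

Keep your eye on C8-N7 and O5-C1 as you go on along the path. Once 98% of the stretch of the path in which the bonds change lies behind, the electronic energy at B3LYP-D3(BJ)/def2-SVP in the gas phase has come to 4.0 kcal/mol below the complex of the two partners; C8-N7 measures 1.50 Å (bond order 0.94), O5-C1 measures 1.56 Å (0.83). At 98% of that stretch the path is not yet at its end: the energy there lies 5.9 kcal/mol above the minimum at the product end of the path. The calculation gives a -9.9 kcal/mol reaction energy at B3LYP-D3(BJ)/def2-SVP in the gas phase, in electronic energy, between the minima at the two ends of the path.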